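`CC(C)/[CH:4]=[S+:2]/[O-:3].FC(F)(F)[C:7]#[CH:1]>>CC(C)[C@H:4]1[S:2][O:3][C:7](C(F)(F)F)=[CH:1]1`

`CC(C)/[CH:4]=[S+:2]/[O-:3].c1coc([C:7]#[CH:1])n1>>CC(C)[C@H:4]1[S:2][O:3][C:7](c2ncco2)=[CH:1]1`

The two reactions shown share their class: either one, taken from left to right as drawn, is a 1,3-dipolar cycloaddition of a sulfine (a thiocarbonyl oxide) to an alkyne.

In the trifluoromethyl member and the oxazol-2-yl member alike, the left-hand side starts from the same sulfine: C4 carries an isopropyl group and one hydrogen and is double-bonded to S2, and S2 carries O3, with a formal plus on sulfur and a formal minus on oxygen. Its partner is a terminal alkyne, C7 triple-bonded to C1, with a hydrogen on C1. The right-hand side is one neutral molecule, a ring of five atoms running C4, S2, O3, C7, C1 and back to C4. Two bonds are new there: C4-C1 forms between the sulfine carbon and the alkyne carbon that carries hydrogen, and O3-C7 forms between the sulfine oxygen and the other alkyne carbon. No drawn bond is gone outright. C4-S2 drops to a single bond, C1-C7 drops to a double bond, and the formal charges on S2 and O3 are gone. The one changed group stands on C7: a trifluoromethyl group in the trifluoromethyl member, and in the oxazol-2-yl member an oxazole ring joined through its carbon between ring oxygen and ring nitrogen. On the left-hand side it sits on an alkyne carbon; on the right-hand side it sits on that same atom, now the ring carbon that holds the new O3-C7 bond and the double bond to C1.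

Either member's reaction energy is a difference between the separate, relaxed molecules of the two sides: right-hand side less left-hand side; what is compared throughout is the electronic reaction energy in the gas phase; at neither level is a structure relaxed again: reactants and products stand as optimised at B3LYP-D3(BJ)/def2-SVP; lower means further towards the negative; at 1.0 kcal/mol or less apart, two reaction energies are too close to call. Taken at B3LYP-D3(BJ)/def2-SVP, the reaction energy is -70.5 kcal/mol in the trifluoromethyl member's case and -68.1 kcal/mol in the oxazol-2-yl member's: the trifluoromethyl member is lower in reaction energy by 2.4 kcal/mol. For the reaction energy at B3LYP-D3(BJ)/def2-TZVP the calculation returns -50.7 kcal/mol for the trifluoromethyl member and -48.7 kcal/mol for the oxazol-2-yl member; the difference comes to 2.0 kcal/mol, and the lower value belongs to the trifluoromethyl member. The oxazol-2-yl member's reaction energy less the trifluoromethyl member's equals the energy of an exchange on paper, in which the oxazol-2-yl member's reaction runs forwards and the trifluoromethyl member's backwards. The trifluoromethyl member's reaction energy shifts by +19.8 kcal/mol between B3LYP-D3(BJ)/def2-SVP and B3LYP-D3(BJ)/def2-TZVP; the oxazol-2-yl member's shifts by +19.4 kcal/mol; the difference reads +2.4 kcal/mol at B3LYP-D3(BJ)/def2-SVP and +2.0 kcal/mol at B3LYP-D3(BJ)/def2-TZVP and so changes by 0.4 kcal/mol. In this class, where 566 pairs of 461 reactions are counted, a reaction energy shifts by 18.9 kcal/mol in the median, a difference by 0.6 kcal/mol (sizes only); eight in ten differences change by 1.3 kcal/mol at most; of 435 pairs with a lower member at B3LYP-D3(BJ)/def2-SVP, that member is still the lower at B3LYP-D3(BJ)/def2-TZVP in 389, the other one in none, and the call is too close in 46; that count includes this pair. On a further pair from this class, take the difference as it stands at B3LYP-D3(BJ)/def2-SVP and use that value at B3LYP-D3(BJ)/def2-TZVP: eight pairs out of ten stay within 1.3 kcal/mol; the ranking is kept in 389 of 435 ranked pairs; one reaction energy alone shifts by 18.9 kcal/mol in the median, at least double the 0.6 kcal/mol of a difference; agreement between the two settings is counted; the accuracy of either level is a separate matter. This pair: a change of 0.4 kcal/mol in the difference, within the 1.3 kcal/mol that covers eight pairs in ten; at B3LYP-D3(BJ)/def2-SVP as at B3LYP-D3(BJ)/def2-TZVP, the lower reaction energy belongs to the trifluoromethyl member.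

How often such an estimate holds was counted on some computed cases of the class; for further cases it may hold less often.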